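Two bonds have to be made in `COC(=O)[c:6]1[n:3][n:2][cH:5][n:11][n:8]1.C[C:1]#[C:7]C(F)(F)F>>COC(=O)[C@:6]12[N:3]=[N:2][C@H:5]([N:11]=[N:8]1)[C:1](C)=[C:7]2C(F)(F)F`: C6-C7 and C5-C1.

As drawn, from left to right, this step is a Diels-Alder reaction of an azine with an alkyne.

On the left stand two separate molecules. The first, `COC(=O)[c:6]1[n:3][n:2][cH:5][n:11][n:8]1`, is a flat drawing of a six-membered ring with two carbons and four nitrogens, linked in the order C6, N3, N2, C5, N11, N8 and back to C6. The two carbons face each other across the ring, and each has a pair of adjacent nitrogens on either side of it. C6 carries the methyl ester, joined through the carbonyl carbon, and C5 carries a hydrogen. The second molecule, `C[C:1]#[C:7]C(F)(F)F`, is an open-chain alkyne with C7-C1 as its triple bond. C7 carries the trifluoromethyl group and C1 carries a methyl group.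

Both new bonds join a ring carbon to an alkyne carbon. The ester-bearing C6 pairs with the trifluoromethyl-bearing C7, and the hydrogen-bearing C5 pairs with the methyl-bearing C1.

On the right stands one molecule, `COC(=O)[C@:6]12[N:3]=[N:2][C@H:5]([N:11]=[N:8]1)[C:1](C)=[C:7]2C(F)(F)F`, which holds every atom of both partners. No pair of atoms bonded on the left comes apart on the right. C6 and C5 are now bridgeheads of a cage, joined by three bridges of two atoms each: N3 and N2, N8 and N11, C7 and C1. N3-N2 and N8-N11 each rise to a double bond. C6-N3, C6-N8, N2-C5 and N11-C5 each drop to a single bond. C7-C1, a triple bond on the left, is a double bond on the right.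

All energies are electronic energies in the gas phase; each reaction energy is taken between the separate, relaxed molecules of the two sides; the geometries come from B3LYP-D3(BJ)/def2-SVP and stay the same at both levels.

From M06-2X/def2-TZVP to ωB97M-V/def2-TZVP this step's reaction energy goes from -37.7 kcal/mol to -41.4 kcal/mol: the reaction energy shifts by -3.7 kcal/mol.

In this class, with 182 steps counted, the shift has a median of -3.1 kcal/mol, eight of ten from -4.0 kcal/mol to -2.2 kcal/mol; this step is among those counted and lies inside that span.

With a further step of this class in hand, take 3.1 kcal/mol off the value at M06-2X/def2-TZVP, and the result estimates that step's reaction energy at ωB97M-V/def2-TZVP, usually to within 0.9 kcal/mol, as far as that span reaches from the median; it is the shift's spread that the margin measures: how near either level comes to the true value is another matter.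

For this step the rule yields -37.7 kcal/mol less 3.1 kcal/mol, that is -40.8 kcal/mol, where ωB97M-V/def2-TZVP gives -41.4 kcal/mol; the difference, 0.6 kcal/mol, is inside the margin; if the 3.1 kcal/mol is left out, the gap comes to 3.7 kcal/mol.

How often such an estimate holds was counted on some computed cases of the class; for further cases it may hold less often.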